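`COc1cccc([C:9]#[N+:8][C-:7](C)[CH:3]=[CH2:5])c1`

Let us start with what is drawn on the board. C9 carries a benzene ring with a methoxy group in the meta position, and C9 is triply bonded to N8, which bears the positive formal charge. N8 is joined to C7, which bears the negative formal charge, a methyl group and a vinyl group, with C3 attached to C7 and C5 as the methylene end. We write the step out in full: `COc1cccc([C:9]#[N+:8][C-:7](C)[CH:3]=[CH2:5])c1>>COc1cccc([C:9]2=[N:8][C:7](C)=[CH:3][CH2:5]2)c1`. The step drawn here, read from left to right, is a 1,5-electrocyclisation of a C-vinyl nitrile ylide.

C9 and C5 are the two ends of this chain, and C9-C5 is the new bond. C3-C5 drops to a single bond, C9-N8 drops to a double bond, and C7-C3 rises to a double bond. The product has a five-membered ring with one nitrogen in it, and the aryl group and the methyl group stand on the two carbons beside that nitrogen.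

How high is the saddle point between these structures? How much energy does the closure release? And how far do those two numbers differ from level to level?

The saddle point and the minima on both sides were optimised at B3LYP-D3(BJ)/def2-SVP in gas phase, and every other level here is a single point on those geometries. Unless something else is named, an energy here is an electronic energy at B3LYP-D3(BJ)/def2-SVP in the gas phase and a barrier is counted from the reactant at its lowest located minimum. For this closure the calculation finds a barrier of 11.7 kcal/mol at B3LYP-D3(BJ)/def2-SVP in the gas phase, in electronic energy, above the reactant at its lowest located minimum. The step as a whole comes with a -44.9 kcal/mol reaction energy at B3LYP-D3(BJ)/def2-SVP in the gas phase, in electronic energy, between the reactant and the product, each at its lowest located minimum.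

We turn to B3LYP/def2-SVP, whose basis set is that of the geometry's own level. The computed climb is a barrier of 13.2 kcal/mol at B3LYP/def2-SVP//B3LYP-D3(BJ)/def2-SVP in the gas phase, in electronic energy, above the reactant at its lowest located minimum. Ring closure there carries a -43.5 kcal/mol reaction energy at B3LYP/def2-SVP//B3LYP-D3(BJ)/def2-SVP in the gas phase, in electronic energy, between the reactant and the product, each at its lowest located minimum. With B3LYP-D3(BJ)/def2-SVP as the reference, B3LYP/def2-SVP//B3LYP-D3(BJ)/def2-SVP gives a barrier, counted from the reactant at its lowest located minimum, that is 1.5 kcal/mol higher, in electronic energy in the gas phase.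

Then the basis set is the thing we alter, with B3LYP-D3(BJ)/def2-TZVP next on the board. The saddle point now stands at a barrier of 11.3 kcal/mol at B3LYP-D3(BJ)/def2-TZVP//B3LYP-D3(BJ)/def2-SVP in the gas phase, in electronic energy, above the reactant at its lowest located minimum. For the whole step we write down a -43.3 kcal/mol reaction energy at B3LYP-D3(BJ)/def2-TZVP//B3LYP-D3(BJ)/def2-SVP in the gas phase, in electronic energy, between the reactant and the product, each at its lowest located minimum. With B3LYP-D3(BJ)/def2-SVP as the reference, B3LYP-D3(BJ)/def2-TZVP//B3LYP-D3(BJ)/def2-SVP moves the barrier, counted from the reactant at its lowest located minimum, by no more than 0.4 kcal/mol, in electronic energy in the gas phase: the two values count as about the same.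

Another name goes up now, M06-2X/6-311+G(d,p). The calculation there has a barrier of 11.9 kcal/mol at M06-2X/6-311+G(d,p)//B3LYP-D3(BJ)/def2-SVP in the gas phase, in electronic energy, above the reactant at its lowest located minimum. Beside it we note a -50.4 kcal/mol reaction energy at M06-2X/6-311+G(d,p)//B3LYP-D3(BJ)/def2-SVP in the gas phase, in electronic energy, between the reactant and the product, each at its lowest located minimum. With B3LYP-D3(BJ)/def2-SVP as the reference, M06-2X/6-311+G(d,p)//B3LYP-D3(BJ)/def2-SVP moves the barrier, counted from the reactant at its lowest located minimum, by no more than 0.2 kcal/mol, in electronic energy in the gas phase: the two values count as about the same.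

Two entries remain, and we take ωB97X-D/6-311+G(d,p) ahead of ωB97X-D/def2-TZVP. The closure is computed with a barrier of 10.8 kcal/mol at ωB97X-D/6-311+G(d,p)//B3LYP-D3(BJ)/def2-SVP in the gas phase, in electronic energy, above the reactant at its lowest located minimum. From reactant to product we have a -51.9 kcal/mol reaction energy at ωB97X-D/6-311+G(d,p)//B3LYP-D3(BJ)/def2-SVP in the gas phase, in electronic energy, between the reactant and the product, each at its lowest located minimum. With B3LYP-D3(BJ)/def2-SVP as the reference, ωB97X-D/6-311+G(d,p)//B3LYP-D3(BJ)/def2-SVP moves the barrier, counted from the reactant at its lowest located minimum, by no more than 0.9 kcal/mol, in electronic energy in the gas phase: the two values count as about the same.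

On the final line of the board stands a barrier of 11.2 kcal/mol at ωB97X-D/def2-TZVP//B3LYP-D3(BJ)/def2-SVP in the gas phase, in electronic energy, above the reactant at its lowest located minimum. Next to it goes a -51.1 kcal/mol reaction energy at ωB97X-D/def2-TZVP//B3LYP-D3(BJ)/def2-SVP in the gas phase, in electronic energy, between the reactant and the product, each at its lowest located minimum. With B3LYP-D3(BJ)/def2-SVP as the reference, ωB97X-D/def2-TZVP//B3LYP-D3(BJ)/def2-SVP moves the barrier, counted from the reactant at its lowest located minimum, by no more than 0.5 kcal/mol, in electronic energy in the gas phase: the two values count as about the same.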